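In `O=[c:5]1[o:9][n:2][c:6](-[c:8]2cccc(-c3ccc(C(F)(F)F)cc3)c2)[o:7]1>>O=[C:5]=[O:9].FC(F)(F)c1ccc(-c2ccc[c:8]([N:2]=[C:6]=[O:7])c2)cc1`, C8-N2 forms, while C8-C6, N2-O9 and C5-O7 break. The reactant as drawn holds a five-membered ring of C5, O9, N2, C6 and O7, with an exocyclic oxygen on C5 and the aryl ring joined to C6 through C8. On the right, C8 is bonded to N2, and O9-C5 and C6-O7 are drawn as double bonds. The step drawn here, read from left to right, is a loss of carbon dioxide from a dioxazolone to an isocyanate (the Lossen type).

What has to be known before any barrier can be trusted? The first thing is where the structures come from: the saddle point and the minima on both sides were optimised at B3LYP-D3(BJ)/def2-SVP, in gas phase. Every other level here is a single point on those geometries. How high is the saddle point at the level of its own optimisation, and what number does each of the other levels attach to it? Barriers are counted from the minimum at the reactant end of the path; unless something else is named they are given in electronic energy, in the gas phase, at B3LYP-D3(BJ)/def2-SVP. On that footing, the step carries a barrier of 42.3 kcal/mol in electronic energy above the minimum at the reactant end of the path at B3LYP-D3(BJ)/def2-SVP in the gas phase.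

The sceptic now takes the other levels one at a time. A level with another functional on the same basis set brings a barrier of 49.8 kcal/mol in electronic energy above the minimum at the reactant end of the path at PBE0-D3(BJ)/def2-SVP//B3LYP-D3(BJ)/def2-SVP in the gas phase. A third level on that basis set has a barrier of 49.2 kcal/mol in electronic energy above the minimum at the reactant end of the path at ωB97X-D/def2-SVP//B3LYP-D3(BJ)/def2-SVP in the gas phase. The remaining level, which changes the basis set as well, gives a barrier of 44.9 kcal/mol in electronic energy above the minimum at the reactant end of the path at ωB97M-V/def2-TZVP//B3LYP-D3(BJ)/def2-SVP in the gas phase.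

And the far end of the path, where carbon dioxide and the isocyanate stand? The geometry's own level assigns a reaction energy of -44.3 kcal/mol in electronic energy between the minima at the two ends of the path at B3LYP-D3(BJ)/def2-SVP in the gas phase. Taken in the same sequence, the other levels assign a reaction energy of -38.6 kcal/mol in electronic energy between the minima at the two ends of the path at PBE0-D3(BJ)/def2-SVP//B3LYP-D3(BJ)/def2-SVP in the gas phase, then a reaction energy of -42.2 kcal/mol in electronic energy between the minima at the two ends of the path at ωB97X-D/def2-SVP//B3LYP-D3(BJ)/def2-SVP in the gas phase, and then a reaction energy of -40.0 kcal/mol in electronic energy between the minima at the two ends of the path at ωB97M-V/def2-TZVP//B3LYP-D3(BJ)/def2-SVP in the gas phase.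

One question remains: how far does each barrier stand from the one at the level of the optimisation? For the second level, set against B3LYP-D3(BJ)/def2-SVP, PBE0-D3(BJ)/def2-SVP//B3LYP-D3(BJ)/def2-SVP raises the barrier, counted from the minimum at the reactant end of the path, by 7.5 kcal/mol, both in electronic energy in the gas phase. For the third, set against B3LYP-D3(BJ)/def2-SVP, ωB97X-D/def2-SVP//B3LYP-D3(BJ)/def2-SVP raises the barrier, counted from the minimum at the reactant end of the path, by 6.9 kcal/mol, both in electronic energy in the gas phase. For the remaining level, set against B3LYP-D3(BJ)/def2-SVP, ωB97M-V/def2-TZVP//B3LYP-D3(BJ)/def2-SVP raises the barrier, counted from the minimum at the reactant end of the path, by 2.6 kcal/mol, both in electronic energy in the gas phase.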